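Take the reaction as drawn, and read off the groups at its reacting atoms: `C[SiH:5](C)[CH2:2]/[CH:1]=[CH:9]/c1ccc(C#N)cc1>>C[SiH:5](C)[C@H:9](c1ccc(C#N)cc1)[CH:1]=[CH2:2]`. As drawn, from left to right, this step is a 1,3-silyl shift of an allylsilane.

What sits on the silicon? Si5 carries two methyl groups and one hydrogen, and on the left its remaining bond runs to C2, a methylene carbon. Beside C2 you find C1, which bears one hydrogen and is joined by a double bond, drawn trans, to C9. And C9? It bears one hydrogen and an aryl ring, a benzene ring with a cyano group at the position opposite C9.

Now look at the right-hand side. You have an allylsilane here as well, with a different carbon on the silicon. C9 bears Si5, the aryl ring, one hydrogen and C1: four different groups, and the drawing gives this stereocentre one configuration. C1 and C2 make up a terminal vinyl group, with C2 as its methylene end.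

Which bonds are new, and which are gone? Si5-C9 forms and Si5-C2 breaks: Si5 passes from C2 to C9. C2-C1 rises to a double bond, and C1-C9 drops to a single bond.

Reaction energies are differences between the reactant and the product, each at its lowest located minimum; the energies are electronic, in the gas phase; both levels are run on one set of geometries, from B3LYP-D3(BJ)/def2-SVP. The reaction energy of this step is 8.7 kcal/mol at B3LYP/def2-SVP, 5.4 kcal/mol at B3LYP-D3(BJ)/def2-SVP: a shift of -3.3 kcal/mol. For this class (227 counted steps), the median shift is -2.0 kcal/mol and eight of ten fall between -2.8 kcal/mol and -0.7 kcal/mol; this step, one of those counted, lies under that span. Given a further step of the class, its reaction energy at B3LYP/def2-SVP less 2.0 kcal/mol stands for the one at B3LYP-D3(BJ)/def2-SVP, allowing 1.3 kcal/mol, that span's farthest reach from its median; such a margin covers the move from one level to the other and says nothing of the error left at the second. Applied to this step, the rule turns 8.7 kcal/mol into 6.7 kcal/mol (less 2.0 kcal/mol); at B3LYP-D3(BJ)/def2-SVP the calculation gives 5.4 kcal/mol; the difference, 1.3 kcal/mol, is inside the margin; a step beyond the span's end nearer the median can still lie inside the margin, which is the span's longer side.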